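`CC[C:9]#[N+:3][N-:5]C.COB(OC)[C:6]#[CH:2]>>CC[c:9]1[n:3][n:5](C)[c:6](B(OC)OC)[cH:2]1`

`CC[C:9]#[N+:3][N-:5]C.C[Si](C)(C)[C:6]#[CH:2]>>CC[c:9]1[n:3][n:5](C)[c:6]([Si](C)(C)C)[cH:2]1`

Taken from left to right as drawn, the one reaction is a 1,3-dipolar cycloaddition of a nitrile imine to an alkyne and so is the other.

One group separates the two reactions: the dimethoxyboryl member has a dimethoxyboryl group on C6 where the trimethylsilyl member has a trimethylsilyl group. On the left-hand side of each stands the same nitrile imine, with an ethyl group on C9, C9 triple-bonded to N3, N3 bonded to N5, and a methyl group on N5; as drawn, N3 carries a positive charge and N5 a negative one. Beside it stands a terminal alkyne, with C6 triple-bonded to C2 and a hydrogen on C2. On the right-hand side of each stands one neutral molecule built on a five-membered ring with two neighbouring nitrogens. The ring closes through two new bonds, C9-C2 and N5-C6. C9-N3 and C2-C6, triple as drawn on the left, are ring bonds on the right. No bond is broken: each pair of atoms bonded on the left is still bonded on the right. The changed group is on C6 on both sides: on the left at the substituted end of the alkyne, on the right on a ring carbon bonded to N5. C6 is itself an atom whose bonds change.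

Two reaction energies within 1.0 kcal/mol of each other are too close to call; otherwise the more negative one is named as the lower; the level B3LYP-D3(BJ)/def2-SVP and electronic energy are common to the four reaction energies; reactants and products keep their gas-phase structures, and the solvent model is applied to these in a single-point calculation; a reaction energy is, for both members, the difference between the separate, relaxed molecules of the two sides, left-hand side subtracted from right-hand side.

The reaction energies in the gas phase are -109.2 kcal/mol (the dimethoxyboryl member) and -106.4 kcal/mol (the trimethylsilyl member); the difference comes to 2.8 kcal/mol, and the lower value belongs to the dimethoxyboryl member.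

The dimethoxyboryl member has a reaction energy of -105.9 kcal/mol in a conductor-like polarizable continuum model of acetonitrile, the trimethylsilyl member one of -104.4 kcal/mol; the dimethoxyboryl member's reaction energy is the lower of the two, by 1.5 kcal/mol.

Run the trimethylsilyl member's reaction forwards and the dimethoxyboryl member's backwards, on paper: the energy of that exchange is the trimethylsilyl member's reaction energy less the dimethoxyboryl member's.

Putting the conductor-like model of acetonitrile in place of the gas phase shifts the dimethoxyboryl member's reaction energy by +3.3 kcal/mol and the trimethylsilyl member's by +2.0 kcal/mol; that takes the difference from +2.8 kcal/mol to +1.5 kcal/mol: a change of 1.3 kcal/mol.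

Within the class (114 counted pairs from 136 reactions), one reaction energy shifts by 1.3 kcal/mol and a pair's difference by 0.6 kcal/mol (median sizes); in eight pairs out of ten the difference changes by 1.2 kcal/mol at most; ranking is possible in the gas phase for 87 pairs: in the conductor-like model of acetonitrile the ranking comes out the same in 80, opposite in none, too close to call in 7; this pair is part of that count.

In the case of one more pair from this class, take the difference as it stands in the gas phase and use that value in the conductor-like model of acetonitrile: eight pairs out of ten stay within 1.2 kcal/mol; the lower member stays the lower in 80 of 87 pairs that can be ranked; single reaction energies are shifted at least twice as much, 1.3 kcal/mol against 0.6 kcal/mol in the median; what is measured is the change of medium, not the error of the continuum model.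

Held against that rule, this pair's difference changes by 1.3 kcal/mol, outside the rule's 1.2 kcal/mol; the ranking is the same both times: the dimethoxyboryl member lies lower in the gas phase and in the conductor-like model of acetonitrile.

How often such an estimate holds was counted on some computed cases of the class; for further cases it may hold less often.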